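`CO[C:1]1=[C:10](C)[C@H:11]2[CH:9]=[C:5](C)[C@@H:4]1[C:3](=O)[O:6]2`

C4 carries a hydrogen and is joined to C1, which bears a methoxy group, and to C5, which bears a methyl group. C11 also carries a hydrogen and is joined to C10, which bears a methyl group, and to C9. A bridge made of the carbonyl carbon C3 and the oxygen O6 links C4 to C11. The six-membered carbon ring holds two double bonds, C1-C10 and C5-C9.

The step as drawn is `CO[C:1]1=[C:10](C)[C@H:11]2[CH:9]=[C:5](C)[C@@H:4]1[C:3](=O)[O:6]2>>CO[c:1]1[cH:4][c:5](C)[cH:9][cH:11][c:10]1C.O=[C:3]=[O:6]`. The step drawn here, read from left to right, is a retro-Diels-Alder loss of carbon dioxide from the bicyclic adduct of a 2-pyrone and an alkyne. Two bonds break, C4-C3 and C11-O6.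

What can the structures alone say about the energy? The forecaster reasoned that the benzene ring and the carbon dioxide on the product side would drive the step. It reasoned that trading the ester carbonyl and a carbon-oxygen single bond for the two double bonds of carbon dioxide would add to that drive. The forecaster expected the developing benzene ring to lower the saddle. It reasoned that the methoxy group on C1 and the methyl groups on C5 and C10 would nudge the barrier down a little.

Before any number can answer this, the terms have to be fixed. Energies are given in electronic energy at ωB97M-V/def2-TZVP//B3LYP-D3(BJ)/def2-SVP in the gas phase and a barrier is counted from the reactant at its lowest located minimum, unless something else is named. How high is the saddle, then? The calculation places it at a 14.8 kcal/mol barrier at ωB97M-V/def2-TZVP//B3LYP-D3(BJ)/def2-SVP in the gas phase, in electronic energy, above the reactant at its lowest located minimum. The blind forecast of 26.0 kcal/mol for the barrier in electronic energy above the reactant at its lowest located minimum at ωB97M-V/def2-TZVP//B3LYP-D3(BJ)/def2-SVP in the gas phase came out 11.2 kcal/mol too high.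

Is a bare electronic energy the right thing to quote? A sceptic asks first about the zero-point energy. Including it yields a 13.4 kcal/mol barrier at ωB97M-V/def2-TZVP//B3LYP-D3(BJ)/def2-SVP in the gas phase, in electronic energy with zero-point energy, above the reactant at its lowest located minimum. For enthalpy the figure is a 13.4 kcal/mol barrier at ωB97M-V/def2-TZVP//B3LYP-D3(BJ)/def2-SVP in the gas phase, in enthalpy, above the reactant at its lowest located minimum.

The free energy of activation is the difference in free energy between the saddle point and the reactant minimum, the quantity that governs the rate of the step. Which free energy, though? The harmonic treatment leaves a 13.5 kcal/mol barrier at ωB97M-V/def2-TZVP//B3LYP-D3(BJ)/def2-SVP in the gas phase, in free energy (harmonic, 1 atm), above the reactant at its lowest located minimum. With low modes handled apart, the saddle stands at a 13.4 kcal/mol barrier at ωB97M-V/def2-TZVP//B3LYP-D3(BJ)/def2-SVP in the gas phase, in free energy (low modes after Grimme, 1 atm), above the reactant at its lowest located minimum. And the standard state? The harmonic free energy comes to a 13.5 kcal/mol barrier at ωB97M-V/def2-TZVP//B3LYP-D3(BJ)/def2-SVP in the gas phase, in free energy (harmonic, 1 M), above the reactant at its lowest located minimum. With both choices made, the quoted barrier is a 13.4 kcal/mol barrier at ωB97M-V/def2-TZVP//B3LYP-D3(BJ)/def2-SVP in the gas phase, in free energy (low modes after Grimme, 1 M), above the reactant at its lowest located minimum.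

Where does the step lead? The path ends with a reaction energy of -47.8 kcal/mol at ωB97M-V/def2-TZVP//B3LYP-D3(BJ)/def2-SVP in the gas phase, in electronic energy, between the minima at the two ends of the path. The geometry method shows a reaction energy of -52.9 kcal/mol at B3LYP-D3(BJ)/def2-SVP in the gas phase, in electronic energy, between the minima at the two ends of the path. The separated products show a reaction energy of -43.8 kcal/mol at ωB97M-V/def2-TZVP//B3LYP-D3(BJ)/def2-SVP in the gas phase, in electronic energy, between the separate, relaxed molecules of the two sides. The blind forecast of -35.0 kcal/mol for the reaction energy in electronic energy between the separate, relaxed molecules of the two sides at ωB97M-V/def2-TZVP//B3LYP-D3(BJ)/def2-SVP in the gas phase came out 8.8 kcal/mol too high.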